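A: Start with the left side of `C[C@@H:2]1[C:6](=[O:1])[CH2:7][CH:4]=[C:9]1c1cccc([N+](=O)[O-])c1>>C/[CH:2]=[C:9](\c1cccc([N+](=O)[O-])c1)[CH:4]=[CH2:7].[C-:6]#[O+:1]`. The ketone is a five-membered ring of C2, C6, C7, C4 and C9. The carbonyl carbon C6 carries O1 and is bonded to two ring carbons: C2, which bears a methyl group and a hydrogen, and C7, a methylene. C9 bears a phenyl ring with a nitro group in the meta position, and C4 is joined to C9 by the ring's double bond.

B: Both neighbours of the carbonyl carbon are saturated carbons, then. What has to change on the way to the right side?

A: C2-C6 breaks and C7-C6 breaks. C6 departs with O1 as `[C-]#[O+]`. In the remaining chain, C2-C9 rises to a double bond, C4-C7 rises to a double bond, and C9-C4 drops to a single bond. The methyl group stays on C2 and the aryl group stays on C9, which gives `C=C/C(=C/C)c1cccc([N+](=O)[O-])c1`. As drawn, from left to right, this step is a cheletropic loss of carbon monoxide from a cyclic ketone to a diene.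

B: Where was the saddle point located?

A: The saddle point and the minima on both sides were optimised at B3LYP-D3(BJ)/def2-SVP, and every other level is a single point on those geometries.

B: What is open, then? How high is the barrier at each level, how far does the number differ from one level to another, and what does the reaction energy come to at each?

A: Energies are given in electronic energy at B3LYP-D3(BJ)/def2-SVP in the gas phase, unless something else is named, and a barrier is counted from the reactant at its lowest located minimum.

B: Begin with the shifts. Which change comes first?

A: Stay with the basis set of the geometries and change the functional. Going from B3LYP-D3(BJ)/def2-SVP to PBE0-D3(BJ)/def2-SVP//B3LYP-D3(BJ)/def2-SVP, in electronic energy in the gas phase, raises the barrier, counted from the reactant at its lowest located minimum, by 6.7 kcal/mol.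

B: And the next functional on that basis set?

A: Going from B3LYP-D3(BJ)/def2-SVP to ωB97X-D/def2-SVP//B3LYP-D3(BJ)/def2-SVP, in electronic energy in the gas phase, raises the barrier, counted from the reactant at its lowest located minimum, by 8.1 kcal/mol.

B: And a change of basis set on top of that?

A: Going from B3LYP-D3(BJ)/def2-SVP to ωB97X-D/def2-TZVP//B3LYP-D3(BJ)/def2-SVP, in electronic energy in the gas phase, raises the barrier, counted from the reactant at its lowest located minimum, by 4.1 kcal/mol.

B: Now the barriers themselves, in that order.

A: On the geometries optimised at B3LYP-D3(BJ)/def2-SVP, the saddle point's and those of the minima on both sides, the barrier in electronic energy above the reactant at its lowest located minimum in the gas phase comes to 53.4 kcal/mol at B3LYP-D3(BJ)/def2-SVP, 60.1 kcal/mol at PBE0-D3(BJ)/def2-SVP, 61.5 kcal/mol at ωB97X-D/def2-SVP and 57.5 kcal/mol at ωB97X-D/def2-TZVP.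

B: And the far end of the step? What separates the ketone from its two products once they have parted?

A: The calculation gives a reaction energy of 30.3 kcal/mol in electronic energy between the separate, relaxed molecules of the two sides at B3LYP-D3(BJ)/def2-SVP in the gas phase. Next comes a reaction energy of 40.2 kcal/mol in electronic energy between the separate, relaxed molecules of the two sides at PBE0-D3(BJ)/def2-SVP//B3LYP-D3(BJ)/def2-SVP in the gas phase.

B: The third level?

A: That one shows a reaction energy of 34.2 kcal/mol in electronic energy between the separate, relaxed molecules of the two sides at ωB97X-D/def2-SVP//B3LYP-D3(BJ)/def2-SVP in the gas phase.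

B: And the one with the other basis set?

A: There the step has a reaction energy of 27.6 kcal/mol in electronic energy between the separate, relaxed molecules of the two sides at ωB97X-D/def2-TZVP//B3LYP-D3(BJ)/def2-SVP in the gas phase.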